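Fluorine and hydrogen sit beside the axis on the phenyl ring of each molecule, and I start there. Compound P is `C[C@@H]1CN(c2c(F)cc3c(=O)c(C(=O)O)[cH:6][n:3](-[c:1]4[cH:5]cc(F)c[c:8]4F)[c:7]3c2[C:4](F)(F)F)CCN1`. Compound Q is `CCN(CC)Cc1c[cH:14][c:10](-[c:15]2[cH:12]nc3ccc(-c4cccc([S@@+](C)[O-])c4)[n:9][n:17]32)[c:18]([F:13])c1`. Each shows the passage of two linked aromatic rings through one plane. I write down what is alike. At one end of each axis I find a phenyl ring with a fluorine beside the axis. At the other end I find a fused ring system. The energies and structures were produced by OrbMol v2, a neural network potential. Now I look for what differs. In compound P the axis N3-C1 starts at a ring nitrogen of a six-membered ring. The ring carbon bonded to C7 carries a trifluoromethyl group, whose carbon is C4. A second fluorine sits opposite C1. In compound Q the axis C15-C10 joins two carbons. C15 lies in a five-membered ring, and N17 is shared with a six-membered ring. There N9 is bonded to N17. A phenyl ring with a methyl sulfoxide group sits on the carbon bonded to N9. A diethylaminomethyl group sits opposite C10.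

I take compound P first. Of the four atoms beside the axis of compound P, C6 bears a hydrogen, C7 belongs to a fused ring, C5 bears a hydrogen and C8 bears a fluorine. At the top of the barrier C7 of compound P faces C5 and C6 faces C8. Gas-phase electronic energy is meant, counted from the first minimum. I read off a saddle point 16.8 kcal/mol above the start for compound P. A single starting conformer stands behind each barrier. The angle between the two ring planes of compound P is about 65° in the starting form, 22° at the top of the barrier and about 60° in the final form. I find H5 on C5 and follow it past the trifluoromethyl carbon. Where C7 of compound P passes C5, the nearest approach is C4···H5 at 2.39 Å. End minus start of compound P comes to 0.2 kcal/mol, and the two count as level. The potential approximates ωB97M-V with def2-TZVPD.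

I turn to the other drawing. Next to the axis of compound Q, N17 belongs to a fused ring, C12 bears a hydrogen, C18 bears a fluorine and C14 bears a hydrogen. In the flat form of compound Q N17 lines up with C14, and C12 with C18. Here I read off a 1.4 kcal/mol barrier for compound Q. The twist of one ring against the other of compound Q goes from about 40° in the starting form to 2° at the top of the barrier and to about 35° in the final form. I find H14 on C14. On the edge where N17 of compound Q faces C14, the closest contact at the top of the barrier is N9···H14 at 2.20 Å. On the other edge I find H12 on C12 and F13 on C18. Where C12 of compound Q passes C18, the nearest approach is H12···F13 at 2.22 Å. C15-C10 of compound Q moves from 1.46 Å through 1.47 Å at the top of the barrier to 1.46 Å. The end minus the start of compound Q comes to 0.3 kcal/mol, and the two count as level. A single transition state was located per molecule, and others may exist. I set the two results side by side. From compound Q to compound P the barrier goes up by 15.4 kcal/mol. I go back to the whole drawings, with their different cores and side groups. These are different molecules, so a gap in barrier need not come from the axis alone.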